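Both reactions start from the same ring and run through the same labelled atoms: `C[C:7]1(C)[CH:2]=[CH:8][CH:1]=[C:3](C2OCCO2)[S:9]1>>C[C:7](C)=[CH:2]/[CH:8]=[CH:1]\[C:3](C1OCCO1)=[S:9]` in one member, `CCO[C:3]1=[CH:1][CH:8]=[CH:2][C:7](C)(C)[S:9]1>>CCO[C:3](/[CH:1]=[CH:8]\[CH:2]=[C:7](C)C)=[S:9]` in the other. Read off the drawings, S9-C7 breaks and the ring opens. C7 keeps its two methyl groups. C7-C2, C8-C1 and S9-C3 each rise to a double bond, while C2-C8 and C1-C3 each drop to a single bond.

One thing differs. The group on C3 is 1,3-dioxolan-2-yl in one member and ethoxy in the other. C3 is no end of the breaking bond; it stands next to S9, which is. A sceptic has to ask several things before reading anything into that swap. How high is the barrier in each member? Does a group on a neighbour of the breaking bond leave a mark on the transition state? Where does each step end?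

The energies have to be defined, and then the barrier can be named. What follows is electronic energy at ωB97M-V/def2-TZVP on geometries from B3LYP-D3(BJ)/def2-SVP in the gas phase wherever nothing else is named, with each barrier counted from the reactant at its lowest located minimum. In the calculation, going from the ethoxy member to the 1,3-dioxolan-2-yl member raises the barrier in electronic energy above the reactant at its lowest located minimum at ωB97M-V/def2-TZVP//B3LYP-D3(BJ)/def2-SVP in the gas phase by 7.9 kcal/mol, from 25.4 kcal/mol to 33.3 kcal/mol.

That number says how high, and it says nothing about what happens at the saddle point. For that, bond orders and charges need a definition of their own. The bond orders are of Wiberg's kind, in the IAO basis and the charges are IAO charges, at B3LYP-D3(BJ)/def2-SVP. Where on the path does each transition state stand? The transition state is late in both members.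

The group stands on C3, and C3 is bonded to S9. The atom to ask about next is S9. What charge does it carry at the saddle point in each member? The calculation has it that the charge on S9 at the transition state of the 1,3-dioxolan-2-yl member, -0.09 e, is more positive than that at the transition state of the ethoxy member, -0.15 e. Is that confined to S9, or does the atom at the other end of the breaking bond differ too? For C7, the charge on C7 at the transition state of the ethoxy member, 0.13 e, and that at the transition state of the 1,3-dioxolan-2-yl member, 0.13 e, are about the same.

Now the end of the path. Each product is an open chain with S9 doubly bonded to C3, and its energy has to be looked at, not assumed. Computed for both members, the reaction energy in electronic energy between the reactant and the product, each at its lowest located minimum at ωB97M-V/def2-TZVP//B3LYP-D3(BJ)/def2-SVP in the gas phase for the ethoxy member, 5.5 kcal/mol, is lower than that for the 1,3-dioxolan-2-yl member, 21.4 kcal/mol.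

How far does the contrast in barriers hang on the method behind the energies? In the calculation on the geometries themselves, the barrier in electronic energy above the reactant at its lowest located minimum at B3LYP-D3(BJ)/def2-SVP in the gas phase for the 1,3-dioxolan-2-yl member, 25.0 kcal/mol, is higher than that for the ethoxy member, 16.4 kcal/mol.

Does the charge on S9 at the transition state go along with the barrier in this pair?

In this pair the lower barrier in electronic energy above the reactant at its lowest located minimum at ωB97M-V/def2-TZVP//B3LYP-D3(BJ)/def2-SVP in the gas phase goes with the more negative charge on S9 at the transition state.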